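Start with the bonds made and broken in `CC[C:5](=[O:6])[C:3](C1CC1)([O-:4])[CH:7]1CC1>>CC[C@:5]([O-:6])([C:3](C1CC1)=[O:4])[CH:7]1CC1`: C7-C5 forms and C3-C7 breaks. The carbon C7 belongs to a cyclopropyl group, and that group stands on C3 in the reactant and on C5 in the product. O4-C3 rises to a double bond and C5-O6 drops to a single bond, while the formal negative charge passes from O4 to O6. The step drawn here, read from left to right, is an alpha-ketol rearrangement of an alkoxide, a carbon group passing from the carbinol carbon to the carbonyl carbon.

The structures say what has to change. What they leave open is the cost: how high is the saddle point between the two ends, what becomes of that height when another kind of energy is quoted, and what becomes of it when the level of theory or the medium is exchanged?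

A height means something once its terms are named: unless something else is named, an energy here is an electronic energy at ωB97M-V/def2-TZVP on geometries from B3LYP-D3(BJ)/ma-def2-SVP (with p functions on hydrogen) in a conductor-like polarizable continuum model of water and a barrier is counted from the reactant at its lowest located minimum; the geometries were optimised in that medium too. On those terms the step faces a 23.5 kcal/mol barrier above the reactant at its lowest located minimum, in electronic energy at ωB97M-V/def2-TZVP//B3LYP-D3(BJ)/ma-def2-SVP (with p functions on hydrogen) in a conductor-like polarizable continuum model of water.

Is that bare figure the whole question? What happens once vibrations enter? Zero-point energy is the vibrational energy that a molecule keeps even in its lowest state. With that term included, the step stands at a 22.4 kcal/mol barrier above the reactant at its lowest located minimum, in electronic energy with zero-point energy at ωB97M-V/def2-TZVP//B3LYP-D3(BJ)/ma-def2-SVP (with p functions on hydrogen) in a conductor-like polarizable continuum model of water. Enthalpy in turn puts it at a 22.3 kcal/mol barrier above the reactant at its lowest located minimum, in enthalpy at ωB97M-V/def2-TZVP//B3LYP-D3(BJ)/ma-def2-SVP (with p functions on hydrogen) in a conductor-like polarizable continuum model of water. A sceptic asks for the free energy too, and the calculation has a 23.0 kcal/mol barrier above the reactant at its lowest located minimum, in free energy (harmonic, 1 atm) at ωB97M-V/def2-TZVP//B3LYP-D3(BJ)/ma-def2-SVP (with p functions on hydrogen) in a conductor-like polarizable continuum model of water. What of the low modes in that figure? Treated after Grimme, they give a 22.7 kcal/mol barrier above the reactant at its lowest located minimum, in free energy (low modes after Grimme, 1 atm) at ωB97M-V/def2-TZVP//B3LYP-D3(BJ)/ma-def2-SVP (with p functions on hydrogen) in a conductor-like polarizable continuum model of water. Then the standard state has to be checked. With the molar standard state, the harmonic free energy comes to a 23.0 kcal/mol barrier above the reactant at its lowest located minimum, in free energy (harmonic, 1 M) at ωB97M-V/def2-TZVP//B3LYP-D3(BJ)/ma-def2-SVP (with p functions on hydrogen) in a conductor-like polarizable continuum model of water. The Grimme treatment on that standard state stands at a 22.7 kcal/mol barrier above the reactant at its lowest located minimum, in free energy (low modes after Grimme, 1 M) at ωB97M-V/def2-TZVP//B3LYP-D3(BJ)/ma-def2-SVP (with p functions on hydrogen) in a conductor-like polarizable continuum model of water.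

So far one level has carried every figure. How much hangs on it? Keep the structures and exchange the method. With the saddle point and the minima on both sides kept as optimised at B3LYP-D3(BJ)/ma-def2-SVP (with p functions on hydrogen), the barrier in electronic energy above the reactant at its lowest located minimum in a conductor-like polarizable continuum model of water comes to 19.3 kcal/mol at B3LYP-D3(BJ)/ma-def2-SVP (with p functions on hydrogen), 18.6 kcal/mol at B3LYP-D3(BJ)/def2-TZVP, 20.2 kcal/mol at PBE0-D3(BJ)/def2-TZVP and 23.5 kcal/mol at ωB97M-V/def2-TZVP.

One question remains: what does the continuum do to the height? The calculation tries three media on one set of geometries. For the one medium, the barrier, counted from the reactant at its lowest located minimum, rises by 1.9 kcal/mol on the way from the gas phase into a conductor-like polarizable continuum model of dichloromethane, at B3LYP-D3(BJ)/ma-def2-SVP (with p functions on hydrogen), both on the geometries optimised in a conductor-like polarizable continuum model of water, in electronic energy. For a second, the barrier, counted from the reactant at its lowest located minimum, rises by 2.1 kcal/mol on the way from the gas phase into a conductor-like polarizable continuum model of acetonitrile, at B3LYP-D3(BJ)/ma-def2-SVP (with p functions on hydrogen), both on the geometries optimised in a conductor-like polarizable continuum model of water, in electronic energy. And for a third, the barrier, counted from the reactant at its lowest located minimum, rises by 2.2 kcal/mol on the way from the gas phase into a conductor-like polarizable continuum model of water, at B3LYP-D3(BJ)/ma-def2-SVP (with p functions on hydrogen), both on the geometries optimised in a conductor-like polarizable continuum model of water, in electronic energy.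

Where does the step lead? The two ends have their own difference, and that has to be known as well. The path has a reaction energy of -2.6 kcal/mol between the minima at the two ends of the path, in electronic energy at B3LYP-D3(BJ)/ma-def2-SVP (with p functions on hydrogen) in a conductor-like polarizable continuum model of water. It also has a reaction energy of -2.7 kcal/mol between the minima at the two ends of the path, in electronic energy at ωB97M-V/def2-TZVP//B3LYP-D3(BJ)/ma-def2-SVP (with p functions on hydrogen) in a conductor-like polarizable continuum model of water.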